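`Brc1ccc([S@:1]([S:3][CH3:6])=[O:5])cc1>>[CH2:6]=[S:3].Brc1ccc([S:1][OH:5])cc1`

`C1CC([S@:1]([S:3][CH3:6])=[O:5])C1>>[CH2:6]=[S:3].C1CC([S:1][OH:5])C1`

Each of the two reactions drawn here, read from left to right, is a syn elimination of a thiosulfinate over five centres, giving a thiocarbonyl compound and a sulfenic acid.

The single change between the two structures is the group on S1: a 4-bromophenyl ring in the 4-bromophenyl member, a cyclobutyl ring in the cyclobutyl member. The first is a benzene ring carrying bromine para to its point of attachment; the second is a saturated carbon ring of four atoms, attached through one of them. Each reactant is a thiosulfinate: S1 carries the varied group, the oxygen O5 and the second sulfur S3, and S3 carries a methyl group, whose carbon is C6 and one of whose hydrogens is H6. In both reactions the H6-C6 bond breaks and the H6-O5 bond forms. The S3-S1 bond also breaks. C6-S3, a single bond in the reactant, rises to a double bond, and S1-O5 drops from a double bond to a single bond. The varied group stands directly on S1, an atom that loses its bond to S3, and its own bond to S1 stays intact. Each reaction gives two products. The thiocarbonyl compound, built from C6 and S3, is the same for both members. The sulfenic acid keeps the varied group on S1, now bound to the hydroxyl group made of O5 and the former H6: `Brc1ccc([S:1][OH:5])cc1` for the 4-bromophenyl member and `C1CC([S:1][OH:5])C1` for the cyclobutyl member.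

Every barrier below is an electronic energy in the gas phase; a barrier means, for both members, the height above the reactant at its lowest located minimum; the energies at both levels rest on the geometries optimised at B3LYP-D3(BJ)/def2-SVP; no lower barrier is named where the two lie within 1.0 kcal/mol.

The barriers at B3LYP-D3(BJ)/def2-SVP are 18.3 kcal/mol for the 4-bromophenyl member and 17.7 kcal/mol for the cyclobutyl member: the two lie 0.6 kcal/mol apart, too close to call.

At ωB97M-V/def2-TZVP the barrier is 29.9 kcal/mol for the 4-bromophenyl member and 28.0 kcal/mol for the cyclobutyl member: the cyclobutyl member has the lower barrier, by 1.9 kcal/mol.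

Set against B3LYP-D3(BJ)/def2-SVP, ωB97M-V/def2-TZVP moves the 4-bromophenyl member's barrier by +11.6 kcal/mol and the cyclobutyl member's by +10.3 kcal/mol; the cyclobutyl member's barrier less the 4-bromophenyl member's makes a gap of -0.6 kcal/mol before the change and of -1.9 kcal/mol after, a move of 1.3 kcal/mol.

With 82 pairs of 64 reactions of this class counted, barriers move by 10.7 kcal/mol in the median, gaps by 0.7 kcal/mol, each taken without its sign; in eight of ten pairs the gap moves by 1.3 kcal/mol at most; taken over the 40 pairs whose gap is called at B3LYP-D3(BJ)/def2-SVP: the same order at ωB97M-V/def2-TZVP in 30, the other order in 1, too close to call in 9; this pair is among those counted.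

When a further pair of the class is taken up, what the gap is at B3LYP-D3(BJ)/def2-SVP serves as the estimate at ωB97M-V/def2-TZVP, and eight of ten stay within 1.3 kcal/mol of that; a single barrier is another matter: its median move, 10.7 kcal/mol, is at least twice the gap's, 0.7 kcal/mol; how true either level is lies outside these numbers.

For this pair the gap's move is 1.3 kcal/mol: within the 1.3 kcal/mol that covers eight cases of ten; at B3LYP-D3(BJ)/def2-SVP the two are too close to call; at ωB97M-V/def2-TZVP the cyclobutyl member has the lower barrier.

How often such an estimate holds was counted on some computed cases of the class; for further cases it may hold less often.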